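Which ring carbon takes the methyl radical, and at what price? That is the first thought on seeing the structures. Here they are: `[c:2]1(NC(=S)N2CCN(C(=O)CC(C)(C)C)C[C@H]2C)cc(c[c:3]([cH:6]1)C(F)(F)F)C(F)(F)F.[CH3:7]>>C1CN(C(CC(C)(C)C)=O)C[C@@H](C)N1C(N[C:2]1[C@@H:6]([CH3:7])[C:3](=CC(C(F)(F)F)=C1)C(F)(F)F)=S`. The drawing shows an attack of a small carbon radical on a carbon of a six-membered aromatic ring. The drawing answers the first part: the new bond C6-C7 forms between the methyl carbon and ring carbon C6. C6 carries a hydrogen and sits between C2, which bears the nitrogen, and C3, which bears a trifluoromethyl group.

The price is the harder part. The forecaster reasoned that the new bond would be bought by giving up the intact aromatic ring. The step should release energy overall but face a barrier. The unpaired electron should spread over C2, C3 and the ring carbon para to C6. The forecaster thought both neighbours of C6 would be favourable spin carriers. The nitrogen lone pair could help at C2, but the forecaster thought the thiocarbonyl group would compete for it. A trifluoromethyl group at C3 should lower the ring's acceptor orbital. The forecaster pictured the methyl radical as mildly nucleophilic, so polar effects should help too. The second trifluoromethyl group should add an inductive pull from its position para to C6. The forecaster assumed the large substrate could offer some dispersion attraction to the incoming radical. The forecaster judged plain benzene the yardstick, and it reasoned that these effects would bring this barrier below the benzene value. The forecaster expected a long C6-C7 in the transition structure, and it reasoned that a greater release of energy should make that bond a little longer than with benzene.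

For the energies, the measure is gas-phase electronic energy, from the separated molecules. The coordinates and energies stem from OrbMol v2 (a neural network potential). The balance of the step stands at a -22.2 kcal/mol reaction energy, between the separate, relaxed molecules of the two sides. The step faces a 4.5 kcal/mol barrier. The blind forecast of 7.0 kcal/mol for the barrier came out 2.5 kcal/mol too high. A single initial conformer lies behind the barrier.

Now the bonds around C6. The ring has C2-C6 of length 1.39 Å at the reactant end of the path and C6-C3 at 1.38 Å at the path's start. The same two ring bonds appear as C2-C6 at 1.51 Å at the end of the path and C6-C3 at 1.51 Å in the path's last minimum, beside C6-C7 at 1.55 Å at the end of the path. Between those two pictures lies a third, with a C2-C6 length of 1.42 Å in the transition state and C6-C3 at 1.41 Å in the transition structure. The forming bond shows C6-C7 measuring 2.22 Å at the transition state. The forecast of 2.29 Å for C6-C7 lay 0.07 Å too long. The potential approximates ωB97M-V/def2-TZVPD. The energy of the separated reactants was raised by four tenths of a kcal/mol, a shift fitted to DFT on related steps.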